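This discussion takes up the case at the reactant end of the path, where every bond is still as drawn. The step under review is `C/[N+:4]([CH2-:2])=[CH:3]\[C:5](C)=O.CS[C:9]#[C:7]C>>CS[C:9]1=[C:7](C)[C@@H:3]([C:5](C)=O)[N:4](C)[CH2:2]1`.

As drawn, from left to right, this step is a 1,3-dipolar cycloaddition of an azomethine ylide to an alkyne.

The ylide `C/[N+:4]([CH2-:2])=[CH:3]\[C:5](C)=O` carries a formal negative charge on the methylene carbon C2 and a formal positive charge on N4. N4 also bears a methyl group and is double-bonded to C3, which holds one hydrogen and an acetyl group whose carbonyl carbon is C5. The alkyne `CS[C:9]#[C:7]C` has a triple bond between C7 and C9, with a methyl group on C7 and a methylsulfanyl group on C9.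

The product is `CS[C:9]1=[C:7](C)[C@@H:3]([C:5](C)=O)[N:4](C)[CH2:2]1`. It holds a five-membered ring. Two bonds form as drawn, C3-C7 and C2-C9, and each joins one end of the ylide to one end of the alkyne. In the drawn product, C2 stands between N4 and C9, and C3 stands between N4 and C7. C7-C9, a triple bond in the alkyne, is drawn as a double bond in the product, and C3-N4, a double bond in the ylide, as a single bond.

The structures leave two matters open for the calculation: where the transition state lies on the path, and what height the barrier has.

Unless something else is named, an energy here is an electronic energy at B3LYP-D3(BJ)/def2-SVP in the gas phase and a barrier is counted from the complex of the two partners. The charges are IAO charges and the bond orders are of Wiberg's kind, in the IAO basis.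

The atoms to watch are the two pairs that the new bonds join, C3 with C7 and C2 with C9. 1% of the way along the stretch of the path in which the bonds change, the electronic energy at B3LYP-D3(BJ)/def2-SVP in the gas phase lies 5.4 kcal/mol above the complex of the two partners; C3-C7 measures 2.84 Å (bond order 0.05), C2-C9 measures 2.76 Å (0.06).

Where does the transition state lie? 34% of the stretch of the path in which the bonds change lies before the transition state. How far have the bond changes come at that point? Judged by how far the bond changes have come at the transition state, 24% on average (under 40% early, over 60% late), the transition state is early; the per cent of the stretch says where it lies on the way, which is another measure. How high is the transition state? The calculation gives a barrier that comes to 9.5 kcal/mol in electronic energy above the complex of the two partners at B3LYP-D3(BJ)/def2-SVP in the gas phase. Next to that comes a barrier that comes to 10.6 kcal/mol in electronic energy above the complex of the two partners at ωB97M-V/def2-TZVP//B3LYP-D3(BJ)/def2-SVP in the gas phase.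

The transition state has the s-cis shape: the non-reacting carbonyl group on C3 has its oxygen on the same side of its bond to C3 as the double bond between C3 and N4. Along the path the bonds change in one stage.

Attention now returns to C3-C7 and C2-C9. 75% of the way along the stretch of the path in which the bonds change, the electronic energy at B3LYP-D3(BJ)/def2-SVP in the gas phase lies 16.6 kcal/mol below the complex of the two partners; C3-C7 measures 2.02 Å (bond order 0.67), C2-C9 measures 1.68 Å (0.87). From the point at 75% of that stretch the energy has 36.8 kcal/mol yet to fall to the minimum at the product end of the path. The step as computed has a -53.4 kcal/mol reaction energy in electronic energy between the minima at the two ends of the path at B3LYP-D3(BJ)/def2-SVP in the gas phase.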